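In the reactant `CO[CH:4](OC)[C@:3](O)([O-:7])[C:2](C(C)C)=[O:1]`, C3 is a saturated carbon with four different partners: a hydroxyl group, the oxyanion O7, the dimethoxymethyl carbon C4 and the neighbouring C2. C4 bears two methoxy groups and a hydrogen. C2 is a ketone carbon, double-bonded to O1 and joined to an isopropyl group. The formal negative charge stands on O7. The step as drawn is `CO[CH:4](OC)[C@:3](O)([O-:7])[C:2](C(C)C)=[O:1]>>CO[CH:4](OC)[C@:2](C(C)C)([C:3](O)=[O:7])[O-:1]`. The step drawn here, read from left to right, is a 1,2-shift of a carbon group in the hydroxide adduct of an aliphatic 1,2-diketone, the migration step of the benzilic acid rearrangement.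

Comparing the two sides of the drawing, the dimethoxymethyl group leaves C3 and arrives on C2: C3-C4 breaks and the new bond C4-C2 forms. O7-C3 rises to a double bond, C2-O1 drops to a single bond, and the formal negative charge ends on O1. In the product `CO[CH:4](OC)[C@@:2]([O-:1])([C:3](=[O:7])O)C(C)C`, C3 is the carbon of a carboxylic acid group, and C2 carries that group, the isopropyl group, the dimethoxymethyl group and O1.

How high is the barrier of this step? Is it one number, or does it depend on the kind of energy that is quoted? What becomes of it when the structures stay and the level of theory changes? And where does the step end in energy?

Throughout, energies are given in electronic energy at ωB97M-V/def2-TZVP//B3LYP-D3(BJ)/ma-def2-SVP (with p functions on hydrogen) in a conductor-like polarizable continuum model of water and a barrier is counted from the reactant at its lowest located minimum, unless something else is named; the geometries were optimised in that medium too. The calculation gives this step a 25.7 kcal/mol barrier above the reactant at its lowest located minimum, in electronic energy at ωB97M-V/def2-TZVP//B3LYP-D3(BJ)/ma-def2-SVP (with p functions on hydrogen) in a conductor-like polarizable continuum model of water.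

Zero-point energy is the vibrational energy that a molecule retains in the lowest quantum state of each of its vibrations. Adding this term, the step has a 24.5 kcal/mol barrier above the reactant at its lowest located minimum, in electronic energy with zero-point energy at ωB97M-V/def2-TZVP//B3LYP-D3(BJ)/ma-def2-SVP (with p functions on hydrogen) in a conductor-like polarizable continuum model of water. Enthalpy comes next, with a 24.3 kcal/mol barrier above the reactant at its lowest located minimum, in enthalpy at ωB97M-V/def2-TZVP//B3LYP-D3(BJ)/ma-def2-SVP (with p functions on hydrogen) in a conductor-like polarizable continuum model of water. The computed free energy brings a 25.2 kcal/mol barrier above the reactant at its lowest located minimum, in free energy (harmonic, 1 atm) at ωB97M-V/def2-TZVP//B3LYP-D3(BJ)/ma-def2-SVP (with p functions on hydrogen) in a conductor-like polarizable continuum model of water. A change of standard state gives a 25.2 kcal/mol barrier above the reactant at its lowest located minimum, in free energy (harmonic, 1 M) at ωB97M-V/def2-TZVP//B3LYP-D3(BJ)/ma-def2-SVP (with p functions on hydrogen) in a conductor-like polarizable continuum model of water. The treatment of the low modes then enters, with a 24.8 kcal/mol barrier above the reactant at its lowest located minimum, in free energy (low modes after Grimme, 1 atm) at ωB97M-V/def2-TZVP//B3LYP-D3(BJ)/ma-def2-SVP (with p functions on hydrogen) in a conductor-like polarizable continuum model of water. With that treatment, the change of standard state gives a 24.8 kcal/mol barrier above the reactant at its lowest located minimum, in free energy (low modes after Grimme, 1 M) at ωB97M-V/def2-TZVP//B3LYP-D3(BJ)/ma-def2-SVP (with p functions on hydrogen) in a conductor-like polarizable continuum model of water.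

What happens when only the level of theory changes? Keeping the structures of the saddle point and of the minima on both sides as B3LYP-D3(BJ)/ma-def2-SVP (with p functions on hydrogen) gave them, the barrier in electronic energy above the reactant at its lowest located minimum in a conductor-like polarizable continuum model of water is 20.6 kcal/mol at B3LYP-D3(BJ)/ma-def2-SVP (with p functions on hydrogen), 19.2 kcal/mol at B3LYP-D3(BJ)/def2-TZVP, 20.8 kcal/mol at PBE0-D3(BJ)/def2-TZVP and 25.7 kcal/mol at ωB97M-V/def2-TZVP.

The step ends with a reaction energy of -5.6 kcal/mol between the minima at the two ends of the path, in electronic energy at ωB97M-V/def2-TZVP//B3LYP-D3(BJ)/ma-def2-SVP (with p functions on hydrogen) in a conductor-like polarizable continuum model of water. It also has a reaction energy of -4.1 kcal/mol between the minima at the two ends of the path, in electronic energy at B3LYP-D3(BJ)/ma-def2-SVP (with p functions on hydrogen) in a conductor-like polarizable continuum model of water.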